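The small partner `[CH2:3]=[NH:2]` is a bare imine: C3 carries H3 and one further hydrogen, and it is joined by a double bond to N2, which bears a hydrogen of its own. The second partner `[H]/N=C(N)\[CH:5]=[N:7]\[H]` holds an imine unit made of C5 and N7. C5 bears one hydrogen and is bonded to an amidine carbon, which carries an amino group and a second imine nitrogen; N7 is the end of the chain and bears one hydrogen. In the product `[H]/N=C(/N)[CH:5](/[NH+:2]=[C-:3]/[H])[NH2:7]` the atom N2 is attached to C5, the former H3 sits on N7, N2 is drawn with a positive formal charge and C3 with a negative one. Two bonds form, C5-N2 and N7-H3. One bond, C3-H3, breaks. The bond C5-N7 drops to a single bond. The whole change is written as `[CH2:3]=[NH:2].[H]/N=C(N)\[CH:5]=[N:7]\[H]>>[H]/N=C(/N)[CH:5](/[NH+:2]=[C-:3]/[H])[NH2:7]`.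

From the structures alone the forecaster reasoned that the attack of N2 on C5 would be the natural opening event. It reasoned that the hydrogen would move only once the positive charge growing on N2 had acidified the bond from C3 to H3 and once N7 had taken up negative character. One would therefore expect the carbon-nitrogen bond to change before the new bond from nitrogen to hydrogen, and the path would run in two stages through a single transition state. The forecaster judged that the product would be costly, with a carbon of carbanion character that has no stabilising substituent. It thought that the amino group would make C5 a poorer target for attack. The forecaster concluded that the transition state should be late and that the barrier should be high.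

To follow the path, two conventions are needed: energies are given in electronic energy at B3LYP-D3(BJ)/def2-SVP in the gas phase, unless something else is named, and a barrier is counted from the complex of the two partners, and the bond orders are of Wiberg's kind, in the IAO basis. The place to look on the climb is the contact between N2 and C5, with H3 still attached to C3: at 48% of the stretch of the path in which the bonds change the electronic energy at B3LYP-D3(BJ)/def2-SVP in the gas phase is 22.4 kcal/mol above the complex of the two partners, with N7-H3 at 1.86 Å (bond order 0.09), C5-N2 at 1.85 Å (0.39), C3-H3 at 1.12 Å (0.84). Where does the top of the path lie? In the calculation, the transition state comes at 72% of the stretch of the path in which the bonds change. The saddle point stands for a 32.7 kcal/mol barrier in electronic energy above the complex of the two partners at B3LYP-D3(BJ)/def2-SVP in the gas phase. A single-point energy on the same geometry yields a 34.7 kcal/mol barrier in electronic energy above the complex of the two partners at ωB97M-V/def2-TZVP//B3LYP-D3(BJ)/def2-SVP in the gas phase. On the height, the blind forecast of 39.0 kcal/mol for the barrier in electronic energy above the complex of the two partners at B3LYP-D3(BJ)/def2-SVP in the gas phase was 6.3 kcal/mol too high. Regarding the location of the saddle point, the blind forecast that the transition state would be late does not hold: judged by how far the bond changes have come, the transition state is central.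

The next thing to look at is the hydrogen H3 between its two partners, C3 and N7. For these two bonds the computed bond orders say that along the path C3-H3 and N7-H3 change together. The blind forecast that the path would run in two stages does not hold: along the path the bonds change in one stage. Now the sequence of the two new bonds: the forecast that C5-N2 would change before N7-H3 along the path has the numbers leaning in its favour: they put C5-N2 ahead, though not by enough on every measure for a firm call. What remains is the product end, where the atoms to inspect are the former H3 on N7 and the carbon C3 that it has left: at 98% of the stretch of the path in which the bonds change the electronic energy at B3LYP-D3(BJ)/def2-SVP in the gas phase is 21.6 kcal/mol above the complex of the two partners, with N7-H3 at 1.06 Å (bond order 0.77), C5-N2 at 1.56 Å (0.86), C3-H3 at 1.83 Å (0.14).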